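The question is what this step does to its bonds and how high its barrier is: `CC[C:1]#[N+:2][N-:9]C.c1ccc([N:3]=[C:6]=[S:7])cc1>>CC[c:1]1[n:2][n:9](C)/[c:6](=[N:3]\c2ccccc2)[s:7]1`. On the left, C1 carries an ethyl group and is triply bonded to N2, which bears a formal positive charge. Next to N2 stands N9, with a formal negative charge and a methyl group. In the second molecule, N3 carries a phenyl group and is doubly bonded to C6, and C6 is doubly bonded to S7. Partner A is `CC[C:1]#[N+:2][N-:9]C`, which bears C1, N2 and N9, and partner B is `[S:7]=[C:6]=[N:3]c1ccccc1`, which bears N3, C6 and S7.

The step drawn here, read from left to right, is a 1,3-dipolar cycloaddition of a nitrile imine to an isothiocyanate.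

Two bonds form, C1-S7 and N9-C6. The drawn product holds a five-membered ring of C1, N2, N9, C6 and S7, and N3 with its phenyl group stays outside that ring, attached to C6. S7-C6 drops to a single bond, and C1-N2 drops to a double bond.

What do the two new contacts look like at the saddle point? The calculation locates a structure with a single imaginary frequency of 312i cm-1, and this transition state has lengths of 2.57 Å for C1-S7 and 2.22 Å for N9-C6 at the transition state. The path ends with C1-S7 measuring 1.77 Å at the product end of the path and N9-C6 measuring 1.39 Å.

How far has each new bond come, and does either stand out? For this, the bond orders are of Wiberg's kind, in the IAO basis and the charges are IAO charges, at B3LYP-D3(BJ)/def2-SVP. The transition state has C1-S7 with a bond order of 0.23 at the transition state and N9-C6 with a bond order of 0.27. Among the bonds already present, the same structure has S7-C6 with a bond order of 1.61 and N2-N9 with a bond order of 1.38. C1-S7 has covered 21% of the way to its product bond order, and N9-C6 has covered 24% of the way to its product bond order. N9-C6 and C1-S7 are about equally far along at the transition state.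

Where on the path does this point lie, and does anything stand between the two ends? The transition state is early, and the path runs in one stage.

Which partner gives electrons to the other? In the orbitals of the separate molecules, the gap from the HOMO of partner A to the LUMO of partner B at B3LYP-D3(BJ)/def2-SVP, 4.3 eV, is smaller than the gap from the HOMO of partner B to the LUMO of partner A at B3LYP-D3(BJ)/def2-SVP, 6.1 eV. The charges at the saddle point answer the same question directly: partner A has given up 0.14 e of charge at the transition state, and partner B has taken up 0.14 e of charge at the transition state.

How high is the climb to this structure? Here energies are given in electronic energy at ωB97M-V/def2-TZVP//B3LYP-D3(BJ)/def2-SVP in the gas phase and a barrier is counted from the complex of the two partners, unless something else is named. The calculation gives a barrier that comes to 12.2 kcal/mol in electronic energy above the complex of the two partners at ωB97M-V/def2-TZVP//B3LYP-D3(BJ)/def2-SVP in the gas phase.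

Where does the step end once the ring has closed? The answer is a reaction energy that comes to -56.8 kcal/mol in electronic energy between the minima at the two ends of the path at ωB97M-V/def2-TZVP//B3LYP-D3(BJ)/def2-SVP in the gas phase.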